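Which bonds have to be made and broken in `C[SiH:1](C)[O:7]/[CH:3]=[CH:6]\[C:2](c1c(F)c(F)c(F)c(F)c1F)=[O:8]>>C[SiH:1](C)[O:8]/[C:2](c1c(F)c(F)c(F)c(F)c1F)=[CH:6]\[CH:3]=[O:7]`? O8-Si1 has to form and O7-Si1 has to break.

As drawn, from left to right, this step is a 1,5-shift of a silyl group between the two oxygens of a silyl enol ether of a 1,3-dicarbonyl compound.

What is the starting molecule? It has an open backbone of five atoms, running O7, C3, C6, C2, O8. O7 is bonded to silicon and to C3. C3 and C6 are joined by a double bond, and each of these two carbons bears one hydrogen. C2 carries the doubly bonded oxygen O8, which makes this end of the backbone a ketone.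

What sits at the reacting atoms beyond the backbone? Si1 bears two methyl groups and one hydrogen in addition to O7. C2 bears a pentafluorophenyl group: a six-membered aromatic carbon ring, joined to C2 through one ring carbon, with a fluorine on each of the other five. O8 has no substituent in the reactant.

What happens to the bonds of the backbone? C2-C6 rises to a double bond and C6-C3 drops to a single bond. C3-O7 rises to a double bond and O8-C2 drops to a single bond. The methyl groups, the hydrogen on silicon and the pentafluorophenyl group keep their bonds on both sides of the arrow.

What is new in the product? The end of the backbone at C3 is now an aldehyde, with C3 bearing its hydrogen and O7. Silicon now stands on O8, and C2 bears O8 and the pentafluorophenyl group.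

On geometries from B3LYP-D3(BJ)/def2-SVP throughout: electronic energies in the gas phase, with barriers from the reactant at its lowest located minimum.

9.0 kcal/mol at B3LYP-D3(BJ)/def2-SVP, 9.4 kcal/mol at ωB97M-V/def2-TZVP: this step's barrier moves by +0.4 kcal/mol between the two. The 96 steps of its class computed alike show +0.1 kcal/mol in the median for that change, eight of ten between -0.4 kcal/mol and +0.6 kcal/mol: this step lies inside that span. The class's median move, +0.1 kcal/mol, is small: what counts on a next step of this class computed alike is the allowance: the barrier at B3LYP-D3(BJ)/def2-SVP with the median added came within 0.5 kcal/mol of the barrier at ωB97M-V/def2-TZVP in eight of ten or more of these steps. For this step the sum is 9.1 kcal/mol and the barrier at ωB97M-V/def2-TZVP 9.4 kcal/mol: 0.3 kcal/mol apart, within the allowance; with nothing added the two barriers lie 0.4 kcal/mol apart; this step is one of the 96 steps counted.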